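`C/[N:1]=[N+:7](\C)[N-:4]C(=O)C(F)F.FC(F)[C:2]#[CH:3]`

Five atoms make up the ring in which the bonds change: N1, N7 and N4 from one molecule, C2 and C3 from the other. The reaction as drawn: `C/[N:1]=[N+:7](\C)[N-:4]C(=O)C(F)F.FC(F)[C:2]#[CH:3]>>C[N:1]1[N:7](C)[N:4](C(=O)C(F)F)[CH:3]=[C:2]1C(F)F`. The step drawn here, read from left to right, is a 1,3-dipolar cycloaddition of an azimine to an alkyne.

Left side, atom by atom. In the azimine `C/[N:1]=[N+:7](\C)[N-:4]C(=O)C(F)F` the three nitrogens form a chain. N1 carries a methyl group and is drawn with a double bond to N7. N7 carries the second methyl group and the positive formal charge. N4 carries the negative formal charge and is bonded to a carbonyl carbon that bears a difluoromethyl group. In the alkyne `FC(F)[C:2]#[CH:3]`, C2 bears a difluoromethyl group, C3 bears a hydrogen, and the two are joined by a triple bond.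

Right side: `C[N:1]1[N:7](C)[N:4](C(=O)C(F)F)[CH:3]=[C:2]1C(F)F`. This molecule has a five-membered ring and is drawn with no formal charges. Going round the ring: N1, N7, N4, C3, C2, back to N1. So the carbon with the difluoromethyl group ends up on N1, and the carbon with the hydrogen ends up on N4.

From the drawings alone, two new bonds form, N1-C2 and N4-C3. N1-N7 drops to a single bond. C2-C3 goes from triple to double. N7-N4 is drawn single on both sides.

Open questions for later me. How high is the top of the climb? Where on the path does it lie? Do N1-C2 and N4-C3 change together or one after the other? How many stages does the path have?

Conventions for everything below. Barriers are counted from the complex of the two partners; unless something else is named they are given in electronic energy, in the gas phase, at B3LYP-D3(BJ)/def2-SVP. Charges are IAO charges and bond orders are Wiberg bond orders in the IAO basis.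

Now along the path, from the reactant end toward the product end. What to look at: the gap from N1 to C2, the gap from N4 to C3, and the energy that goes with them. 1% into the stretch of the path in which the bonds change, the electronic energy at B3LYP-D3(BJ)/def2-SVP in the gas phase stands at 6.4 kcal/mol above the complex of the two partners; N1-C2 is 2.68 Å long (bond order 0.06), N4-C3 is 2.55 Å long (0.06).

Next stop is the top of the climb, and the height comes first. The saddle point costs a 13.9 kcal/mol barrier in electronic energy above the complex of the two partners at B3LYP-D3(BJ)/def2-SVP in the gas phase. Beside that value goes a 16.1 kcal/mol barrier in electronic energy above the complex of the two partners at ωB97M-V/def2-TZVP//B3LYP-D3(BJ)/def2-SVP in the gas phase.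

Where on the path is that top? The transition state lies at 43% of the stretch of the path in which the bonds change. And how does that position read against the bond changes? Judged by how far the bond changes have come, the transition state is early.

Now the two new bonds, each taken on its own. N1-C2 reaches half of its change at 59% of the stretch of the path in which the bonds change. N4-C3 reaches half of its change at 55% of that stretch.

And the number of stages? The path runs in one stage.

Next thing to look at: the same two bonds on the far side of the top, with the energy beside them. 76% into the stretch of the path in which the bonds change, the electronic energy at B3LYP-D3(BJ)/def2-SVP in the gas phase stands at 5.8 kcal/mol below the complex of the two partners; N1-C2 is 1.81 Å long (bond order 0.78), N4-C3 is 1.65 Å long (0.82). At 76% of that stretch the path is not yet at its end: the energy there lies 46.1 kcal/mol above the minimum at the product end of the path. The calculation has a reaction energy of -51.9 kcal/mol in electronic energy between the minima at the two ends of the path at B3LYP-D3(BJ)/def2-SVP in the gas phase.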